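Look at the two reactants as they are drawn. The imine `[H]/N=[CH:7]\C` has on its carbon C7 a methyl group, the hydrogen H7 and the double bond to nitrogen. The partner `N[C:2](N)=[CH2:1]` has two amino groups on C2 and a plain methylene end, C1. The product is one molecule, `[H]/N=[C:7](\C)[C:2](N)(N)[CH3:1]`.

Which bonds must change? C7-H7 breaks. H7-C1 forms, and C7-C2 forms. The double bond C2-C1 drops to a single bond. The reacting atoms C7, H7, C1 and C2 make a ring of four atoms at the transition state.

What would you expect from the structures alone? A forecaster reasoned that the small ring should keep the barrier high. It thought that the two amino groups would push electron density onto C1, so that C1 would take H7 as a proton. It reasoned that C2 could then carry positive charge, and that the imine nitrogen could take up the negative charge left at C7. The forecaster argued that such charge separation would be only partly compensated without a surrounding medium, and it expected the barrier to reflect that. The forecaster pictured the hydrogen transfer as the driving event, so it expected C7-H7 to be further along at the saddle point than C7-C2. It expected a stretched C7-H7 there and a C7-C2 contact that would still be long.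

The RGD1 data set reports no path followed from this saddle point at a DFT level; it assigned the saddle point to this reaction with a trained classifier. The saddle point and the energies are the set's: electronic energies at B3LYP-D3/TZVP in the gas phase, each side as the set optimised it, each molecule on its own. Ours, at B3LYP-D3(BJ)/def2-SVP on the set's geometries, are the bond orders (Wiberg, IAO basis) and the IAO charges.

How does the ring look at the saddle point? The optimised structure has 1.64 Å for H7-C1 and 1.78 Å for C7-C2 and 1.22 Å for C7-H7 at the transition state. Take the carbon-carbon contact: the forecast of 2.10 Å for C7-C2 came out 0.32 Å too long. For the bond to hydrogen, the forecast of 1.35 Å for C7-H7 came out 0.13 Å too long, which counts as a hit.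

How far has each bond come? By the bond orders, C7-C2 has made 70% of its change in bond order, and C7-H7 has made 29% of its change in bond order. The new bond to hydrogen: H7-C1 has made 27% of its change in bond order. The forecast that C7-H7 would be further along than C7-C2 at the transition state does not hold: at the transition state, C7-H7 is less advanced than C7-C2; by the shares of their change, 70% for C7-C2 and 29% for C7-H7. And where does the saddle point stand between the two sides? Across the ring, the three forming and breaking bonds have made 42% of their change in bond order on average, and the transition state is central.

Now you can ask how high the barrier is. The calculation gives a barrier of 73.8 kcal/mol above the separate reactants. On this energy, the blind forecast of 38.0 kcal/mol for the barrier came out 35.8 kcal/mol too low. How do the two sides compare? The data set has a reaction energy of -16.0 kcal/mol. The way back faces an 89.8 kcal/mol reverse barrier above the product.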